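How high is the barrier for `O=[C:9]([CH:4]=[N+:8]=[N-:5])[CH2:3]Cc1ccoc1>>[N:5]#[N:8].O=[C:9]=[CH:4][CH2:3]Cc1ccoc1`, and what does its transition state look like?

Let us take it slowly. The forecaster's first thought on seeing these structures was that the loss of dinitrogen would dominate the transition state. The step drawn here, read from left to right, is a Wolff rearrangement.

Before we follow that thought, read the drawing with me. On the left, C9 carries the carbonyl oxygen and is bonded to C3 and to C4. C4 holds the chain of two nitrogens, N8 and then N5. C3 is a methylene group at the start of the chain that leads on to the five-membered ring with its one oxygen. On the right, N8 and N5 stand alone as dinitrogen, C3 is bonded to C4, and C9 keeps its oxygen and has a double bond to C4. So C4-N8 breaks, C3-C9 breaks and C3-C4 forms, while C9-C4 rises to a double bond and N8-N5 to a triple bond.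

Now back to the forecast, which came from the structures alone. The forecaster reasoned that C4-N8 would have to stretch well beyond its double-bond length before C3 started to bridge. It expected C3-C9 to lengthen only slightly at the transition state. The forecaster argued that the carbonyl group should stabilize the electron-deficient carbon as dinitrogen departs, which is probably mistaken, since a carbonyl is an electron acceptor and chiefly stabilizes the electron-rich diazo carbon of the reactant. The forecaster judged the cost of stretching the carbon-nitrogen bond to be moderate. It reasoned from those two points to a single estimate for the barrier. The forecaster assumed that the departure of so stable a molecule as dinitrogen should make the step strongly exothermic. It concluded that the transition state should sit early on the path, with the migration still largely ahead.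

Now let us see what the calculation has to say. At the saddle point it shows a single imaginary frequency of 268i cm-1, and the path has a single stage. What follows is electronic energy at ωB97M-V/def2-TZVP on geometries from B3LYP-D3(BJ)/def2-SVP in the gas phase wherever nothing else is named, with each barrier counted from the minimum at the reactant end of the path. The step as a whole comes with a -31.7 kcal/mol reaction energy in electronic energy between the minima at the two ends of the path at ωB97M-V/def2-TZVP//B3LYP-D3(BJ)/def2-SVP in the gas phase. For the climb itself the calculation gives a barrier of 33.0 kcal/mol in electronic energy above the minimum at the reactant end of the path at ωB97M-V/def2-TZVP//B3LYP-D3(BJ)/def2-SVP in the gas phase. The blind forecast of 27.0 kcal/mol for the barrier in electronic energy above the minimum at the reactant end of the path at ωB97M-V/def2-TZVP//B3LYP-D3(BJ)/def2-SVP in the gas phase lies 6.0 kcal/mol under the calculated value.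

Next, the geometry, bond by bond. Take the link between C9 and its chain, where the optimised structures have C3-C9 measuring 1.52 Å at the reactant end of the path and C3-C9 measuring 1.59 Å at the transition state. The forecast of 1.62 Å for C3-C9 is 0.03 Å longer than the calculated value and counts as a hit. Then comes the link to the nitrogens, with C4-N8 measuring 1.31 Å at the reactant end of the path and C4-N8 measuring 2.20 Å at the transition state. The forecast of 1.95 Å for C4-N8 is 0.25 Å shorter than the calculated value. The new bond stands at C3-C4 measuring 2.23 Å, and at C3-C4 measuring 1.52 Å at the product end of the path.

Lengths are one view of the saddle point, and electrons give us another. The charges are IAO charges and the bond orders are of Wiberg's kind, in the IAO basis, at B3LYP-D3(BJ)/def2-SVP. Look at C4, with a charge of -0.29 e on C4 at the reactant end of the path and a charge of -0.22 e on C4 at the transition state. Its neighbour N8 has a charge of 0.26 e on N8 at the reactant end of the path and a charge of 0.05 e on N8 at the transition state. The computed saddle point has a C4-N8 bond order of 0.21, a C3-C4 bond order of 0.17 and a C3-C9 bond order of 0.81. The two remaining bonds of interest stand at a C9-C4 bond order of 1.36 and an N8-N5 bond order of 2.96.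

That leaves the question of how far the step has come. C4-N8 has made 84% of its change in bond order; C3-C4 has made 17% of its change in bond order; C3-C9 has made 17% of its change in bond order. Along the path C4-N8 changes before C3-C4, and along the path C4-N8 changes before C3-C9. The three forming and breaking bonds have made 39% of their change in bond order on average at the transition state. The blind forecast that the transition state would be early holds: this is an early transition state.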